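Start with what hangs on the reacting atoms in `C/C(CC#N)=[C:1]1\[CH2:7][C:3](=O)[O:9]1>>CC(CC#N)=[C:1]=[CH2:7].O=[C:3]=[O:9]`. As drawn, from left to right, this step is a loss of carbon dioxide from a 4-alkylidene beta-lactone to an allene. The reactant is a four-membered ring of C1, C7, C3 and O9. C1 is the ring carbon that carries the exocyclic double bond, and the other end of that double bond bears a methyl group and a cyanomethyl group. The cyanomethyl group puts a methylene between the cyano group and that alkene carbon. C7 is a ring methylene with two hydrogens, bonded to C1 and to C3. C3 is the carbonyl carbon of the ring, with its own doubly bonded oxygen and a single bond to O9. O9 is the ring oxygen, joining C3 to C1. Two ring bonds break: C7-C3 and O9-C1. C7-C1 rises to a double bond, and C1 then stands between two double bonds in the allene, with C7 as its methylene end. C3-O9 rises to a double bond, and C3 with its two oxygens leaves as carbon dioxide. Barriers are told in electronic energy, at B3LYP-D3(BJ)/def2-SVP; as its zero a barrier has the reactant at its lowest located minimum; every structure stays as optimised in the gas phase; a solvent model changes the energy alone. This step has a barrier of 47.1 kcal/mol in the gas phase and one of 46.0 kcal/mol in a conductor-like polarizable continuum model of toluene, and the shift is -1.1 kcal/mol. Among the steps counted for the class, 60 in all, this change of medium moves the barrier by -1.1 kcal/mol in the median; -1.9 kcal/mol to -0.2 kcal/mol covers eight of ten steps; this step belongs to those counted and lies within that span. When a further step of the class is taken up, the barrier in the conductor-like model of toluene is estimated as the one in the gas phase less 1.1 kcal/mol; that estimate has a margin of 0.9 kcal/mol (so far does the span reach from its median); what the margin covers is the shift's spread among the counted steps, not a model's error; the margin of this class is larger than half of its median shift (0.9 kcal/mol against 1.1 kcal/mol): in eight of ten counted steps the barrier shifts the same way, by -1.9 kcal/mol at one end and -0.2 kcal/mol at the other. For the step at hand, 47.1 kcal/mol less 1.1 kcal/mol gives 46.0 kcal/mol, the very value computed in the conductor-like model of toluene, to the tenth; with nothing taken off the gap would be 1.1 kcal/mol.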